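`C[S@:1](=[O:9])[S:2][CH2:4]c1ccoc1`

In the reactant, S1 carries a methyl group and the oxygen O9 and is bonded to S2; S2 is bonded to C4, and C4 bears H4 and a furan ring. The reaction as drawn is `C[S@:1](=[O:9])[S:2][CH2:4]c1ccoc1>>C[S:1][OH:9].c1cc([CH:4]=[S:2])co1`. The step drawn here, read from left to right, is a syn elimination of a thiosulfinate over five centres, giving a thiocarbonyl compound and a sulfenic acid. H4-O9 forms, while H4-C4 and S2-S1 break, and the reacting atoms form a ring of five atoms in the transition state. In the same step, C4-S2 rises to a double bond and S1-O9 drops to a single bond.

The forecaster reasoned that the weak S2-S1 bond should make this elimination easier than one that must break a carbon-sulfur bond. The forecaster argued that the furan ring on C4 would help through conjugation with the growing C4-S2 double bond. The forecaster thought that the cyclic transition state and the hydrogen transfer would still exact a price. The forecaster judged both products to be high-energy species. It reasoned that the new H4-O9 bond and conjugation to the furan would offset only part of the cost of losing H4-C4 and S2-S1. The products should therefore lie above the reactant.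

Unless something else is named, barriers are counted from the reactant at its lowest located minimum and given in electronic energy, in the gas phase, at ωB97M-V/def2-TZVP//B3LYP-D3(BJ)/def2-SVP. The calculation gives a barrier of 26.9 kcal/mol at ωB97M-V/def2-TZVP//B3LYP-D3(BJ)/def2-SVP in the gas phase, in electronic energy, above the reactant at its lowest located minimum. The blind forecast of 27.0 kcal/mol for the barrier in electronic energy above the reactant at its lowest located minimum at ωB97M-V/def2-TZVP//B3LYP-D3(BJ)/def2-SVP in the gas phase came out 0.1 kcal/mol too high, which counts as a hit.

The number quoted for the barrier depends on the kind of energy, and the bare electronic energy is only the starting point. With zero-point energy the step has a barrier of 23.3 kcal/mol at ωB97M-V/def2-TZVP//B3LYP-D3(BJ)/def2-SVP in the gas phase, in electronic energy with zero-point energy, above the reactant at its lowest located minimum. Passing to enthalpy gives a barrier of 23.1 kcal/mol at ωB97M-V/def2-TZVP//B3LYP-D3(BJ)/def2-SVP in the gas phase, in enthalpy, above the reactant at its lowest located minimum. The harmonic free energy comes to a barrier of 23.4 kcal/mol at ωB97M-V/def2-TZVP//B3LYP-D3(BJ)/def2-SVP in the gas phase, in free energy (harmonic, 1 atm), above the reactant at its lowest located minimum. The other standard state gives a barrier of 23.4 kcal/mol at ωB97M-V/def2-TZVP//B3LYP-D3(BJ)/def2-SVP in the gas phase, in free energy (harmonic, 1 M), above the reactant at its lowest located minimum. In the treatment of low modes after Grimme, the entropy of each vibration lies between that of a harmonic oscillator and that of a free rotor, and the softer the vibration, the closer it comes to the rotor, while zero-point energy and enthalpy stay harmonic. Under that treatment the calculation arrives at a barrier of 23.4 kcal/mol at ωB97M-V/def2-TZVP//B3LYP-D3(BJ)/def2-SVP in the gas phase, in free energy (low modes after Grimme, 1 atm), above the reactant at its lowest located minimum. With the other standard state comes a barrier of 23.4 kcal/mol at ωB97M-V/def2-TZVP//B3LYP-D3(BJ)/def2-SVP in the gas phase, in free energy (low modes after Grimme, 1 M), above the reactant at its lowest located minimum.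

The structures can stay fixed while the level of theory changes. One set of structures, the saddle point and the minima on both sides as optimised at B3LYP-D3(BJ)/def2-SVP, gives a barrier in electronic energy above the reactant at its lowest located minimum in the gas phase of 15.9 kcal/mol at B3LYP-D3(BJ)/def2-SVP, 25.0 kcal/mol at M06-2X/def2-TZVP, 23.2 kcal/mol at PBE0-D3(BJ)/def2-TZVP, 19.1 kcal/mol at ωB97X-D/def2-SVP and 26.9 kcal/mol at ωB97M-V/def2-TZVP. Taken one at a time, set against B3LYP-D3(BJ)/def2-SVP, ωB97X-D/def2-SVP//B3LYP-D3(BJ)/def2-SVP raises the barrier, counted from the reactant at its lowest located minimum, by 3.2 kcal/mol; both barriers are in electronic energy in the gas phase. In the same way, set against B3LYP-D3(BJ)/def2-SVP, PBE0-D3(BJ)/def2-TZVP//B3LYP-D3(BJ)/def2-SVP raises the barrier, counted from the reactant at its lowest located minimum, by 7.3 kcal/mol; both barriers are in electronic energy in the gas phase. Likewise, set against B3LYP-D3(BJ)/def2-SVP, M06-2X/def2-TZVP//B3LYP-D3(BJ)/def2-SVP raises the barrier, counted from the reactant at its lowest located minimum, by 9.1 kcal/mol; both barriers are in electronic energy in the gas phase.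

Where the step leads is a question of the reaction energy. The step has a reaction energy of 13.8 kcal/mol at ωB97M-V/def2-TZVP//B3LYP-D3(BJ)/def2-SVP in the gas phase, in electronic energy, between the minima at the two ends of the path. The same path shows a reaction energy of 3.1 kcal/mol at B3LYP-D3(BJ)/def2-SVP in the gas phase, in electronic energy, between the minima at the two ends of the path. The separated products bring a reaction energy of 17.7 kcal/mol at ωB97M-V/def2-TZVP//B3LYP-D3(BJ)/def2-SVP in the gas phase, in electronic energy, between the separate, relaxed molecules of the two sides. As to this last quantity, the blind forecast of 10.0 kcal/mol for the reaction energy in electronic energy between the separate, relaxed molecules of the two sides at ωB97M-V/def2-TZVP//B3LYP-D3(BJ)/def2-SVP in the gas phase came out 7.7 kcal/mol too low.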